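As drawn, a ketone carbonyl sits on one end of a carbon-carbon double bond, and a dimethylsilyl group sits on the methylene carbon next to the other end: `CCC(=O)/[CH:4]=[CH:3]/[CH2:9][SiH:2](C)C>>CCC(=O)[C@@H:4]([CH:3]=[CH2:9])[SiH:2](C)C`. The step drawn here, read from left to right, is a 1,3-silyl shift of an allylsilane.

The reactant is an open chain with no ring anywhere. An ethyl group and the carbonyl oxygen complete the ketone, whose carbonyl carbon is bonded directly to C4. C4 carries one hydrogen and is double-bonded to C3, and that double bond is drawn trans. C3 carries one hydrogen and is bonded to C9. C9 is a methylene carbon with two hydrogens, and its remaining bond goes to Si2. Si2 carries two methyl groups and one hydrogen, and all three stay on it through the step. The ethyl group and the carbonyl group take no part in the bond changes as drawn.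

The changes involve four labelled atoms. Si2-C4 forms and Si2-C9 breaks, which places silicon on the carbon that carries the ketone. C9-C3 rises to a double bond, and C3-C4 drops to a single bond. In the product, C4 is a new stereocentre, drawn as one enantiomer, and it bears the ketone, Si2, a hydrogen and a vinyl group whose end carbon, C9, is now a terminal methylene.

On geometries from B3LYP-D3(BJ)/def2-SVP throughout: electronic energies in the gas phase, with barriers from the reactant at its lowest located minimum. This step's barrier is 43.0 kcal/mol at B3LYP-D3(BJ)/def2-SVP and 42.4 kcal/mol at ωB97M-V/def2-TZVP: it moves by -0.6 kcal/mol. Of its class 138 steps are computed alike: for them that move has a median of -1.5 kcal/mol, and eight of ten lie between -2.7 kcal/mol and 0.0 kcal/mol: this step lies inside that span. In eight of ten or more of these steps the class's median, added to the barrier at B3LYP-D3(BJ)/def2-SVP, gave the barrier at ωB97M-V/def2-TZVP to within 1.5 kcal/mol: on a next step of the class computed alike allow for that much. For this step the sum is 41.5 kcal/mol and the barrier at ωB97M-V/def2-TZVP 42.4 kcal/mol: 0.9 kcal/mol apart, within the allowance; with nothing added the two barriers lie 0.6 kcal/mol apart; this step is one of the 138 steps counted.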